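Question: Trace the step `C1CC1[N+:4](=[CH2:5])[O-:6].CO/[CH:8]=[CH:9]/C>>CO[C@H:8]1[CH2:5][N:4](C2CC2)[O:6][C@@H:9]1C` along its path, from the structures on the left to the ring on the right, and state where the transition state lies and how high the barrier is.

The bonds change in a ring of five atoms: C5, N4 and O6 from one partner, C8 and C9 from the other. The nitrone `[CH2:5]=[N+:4]([O-:6])C1CC1` has N4 at its centre, bonded to the three-membered carbon ring, double-bonded to C5 and single-bonded to O6; N4 carries a formal positive charge and O6 a formal negative charge. C5 is a methylene end. The alkene `C/[CH:9]=[CH:8]/OC` has its double bond between C8 and C9; C8 bears the methoxy group and C9 the methyl group.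

Two new bonds close the ring, C5-C8 and O6-C9. C5-N4 drops to a single bond, and C8-C9 drops to a single bond. In the five-membered ring of `CO[C@H:8]1[CH2:5][N:4](C2CC2)[O:6][C@@H:9]1C`, N4 keeps the three-membered carbon ring and stands next to O6, C8 keeps the methoxy group and C9 keeps the methyl group.

The step drawn here, read from left to right, is a 1,3-dipolar cycloaddition of a nitrone to an alkene.

With the bonds named, energies and bond orders come next. Here the level is B3LYP-D3(BJ)/def2-SVP in the gas phase, energies are told in electronic energy and a barrier is measured from the complex of the two partners, save where something else is named. By bond order is meant the Wiberg bond order in the IAO basis.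

Where does the transition state lie? The transition state lies at 48% of the stretch of the path in which the bonds change. The atoms to look at there are C5, C8, O6 and C9. 48% into the stretch of the path in which the bonds change, the electronic energy at B3LYP-D3(BJ)/def2-SVP in the gas phase stands at 17.0 kcal/mol above the complex of the two partners; C5-C8 is 2.07 Å long (bond order 0.44), O6-C9 is 2.19 Å long (0.32).

How high is the barrier? The calculation gives a 17.0 kcal/mol barrier in electronic energy above the complex of the two partners at B3LYP-D3(BJ)/def2-SVP in the gas phase. Computed beside it is a 20.2 kcal/mol barrier in electronic energy above the complex of the two partners at ωB97M-V/def2-TZVP//B3LYP-D3(BJ)/def2-SVP in the gas phase.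

Is the transition state early or late? Early or late is judged here by the bond orders: on average the two forming bonds have come 39% of their way at the transition state (early under 40%, late over 60%), which makes it early; the place on the way, in per cent of the stretch, is a second measure. The path has a single stage.

Look once more at the same four atoms, C5, C8, O6 and C9. 99% into the stretch of the path in which the bonds change, the electronic energy at B3LYP-D3(BJ)/def2-SVP in the gas phase stands at 13.6 kcal/mol below the complex of the two partners; C5-C8 is 1.56 Å long (bond order 0.95), O6-C9 is 1.60 Å long (0.85).

Note that the point at 99% of that stretch is not the path's end: its energy stands 6.8 kcal/mol above the minimum at the product end of the path. Computed for the step is a reaction energy that comes to -20.4 kcal/mol in electronic energy between the minima at the two ends of the path at B3LYP-D3(BJ)/def2-SVP in the gas phase.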